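Notes to self on one group swap. Start from the drawing: `Br[C:3]([CH:9]=[CH2:7])=[CH2:4].FC(F)[CH:1]=[O:8]>>FC(F)[C@@H:1]1[CH2:7][CH:9]=[C:3](Br)[CH2:4][O:8]1` is the bromo member. The cyclopropyl member puts a cyclopropyl group where the bromine sits, which gives the diene `[CH2:7]=[CH:9][C:3](=[CH2:4])C1CC1`, and the aldehyde stays the same. The difluoromethyl group sits on C1, a reacting atom, in both members. Two bonds form, C7-C1 and C4-O8, so a ring of six atoms closes in the product as drawn. C9-C3 rises to a double bond, and C1-O8, C3-C4 and C7-C9 drop to single bonds.

Where is the change? The varied group sits on C3. C3 stands in neither new bond, but it is joined directly to C4, the carbon that bonds to O8. C7 lies further off, two bonds from C3.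

Going in blind, from the structures alone, the forecaster reasoned that the difluoromethyl group would make the carbonyl a good electrophilic partner. What the diene could offer at its termini should then govern the barrier. The forecaster reasoned that the cyclopropyl group would donate through its ring bonds into the adjacent double bond. That diene should be a better nucleophile toward the carbonyl carbon. The forecaster thought that bromine would withdraw inductively and donate only weakly through its lone pairs. Both termini should then be less nucleophilic. The forecaster expected the cyclopropyl diene to have the lower barrier, and it guessed a size for the gap.

What follows is electronic energy at ωB97M-V/def2-TZVP on geometries from B3LYP-D3(BJ)/def2-SVP in the gas phase, with each barrier counted from the separated molecules, wherever nothing else is named. The blind forecast that the cyclopropyl member would have the lower barrier holds: the barrier in electronic energy above the separated molecules at ωB97M-V/def2-TZVP//B3LYP-D3(BJ)/def2-SVP in the gas phase for the bromo member, 20.8 kcal/mol, is higher than that for the cyclopropyl member, 19.7 kcal/mol. On the size of the gap, the blind forecast of 2.0 kcal/mol for the gap by which the cyclopropyl member would lie below the other, both barriers taken in electronic energy above the separated molecules at ωB97M-V/def2-TZVP//B3LYP-D3(BJ)/def2-SVP in the gas phase, came out 0.9 kcal/mol too large, which counts as a hit. With bromine swapped for cyclopropyl, the barrier in electronic energy above the separated molecules at ωB97M-V/def2-TZVP//B3LYP-D3(BJ)/def2-SVP in the gas phase of the cyclopropyl member lies 1.1 kcal/mol below that of the bromo member.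

Now the transition states. The bond to ask about is C4-O8, whose carbon is joined to C3; then comes C7-C1. By bond order is meant the Wiberg bond order in the IAO basis, at B3LYP-D3(BJ)/def2-SVP. The two members are about the same in the C7-C1 distance, the C4-O8 distance, the mean share of their change in bond order that the two forming bonds have made and the synchronicity, all at the transition state. As for the position along the path, the transition state is early in both members.

The step ends at the products, `FC(F)[C@@H]1CC=C(Br)CO1` and `FC(F)[C@H]1CC=C(C2CC2)CO1`, and the reaction energy in electronic energy between the separate, relaxed molecules of the two sides at ωB97M-V/def2-TZVP//B3LYP-D3(BJ)/def2-SVP in the gas phase for the bromo member, -34.6 kcal/mol, and that for the cyclopropyl member, -35.0 kcal/mol, are about the same. One last look at the two barriers: the barrier in electronic energy above the separated molecules at B3LYP-D3(BJ)/def2-SVP in the gas phase for the cyclopropyl member, 13.2 kcal/mol, is lower than that for the bromo member, 14.8 kcal/mol.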